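`O=[C:1]([CH:9]=[N+:8]=[N-:4])[CH2:3]Cc1ccccc1`

C3-C9 has to be made, and C3-C1 and C9-N8 have to be broken, in `O=[C:1]([CH:9]=[N+:8]=[N-:4])[CH2:3]Cc1ccccc1>>[N:4]#[N:8].O=[C:1]=[CH:9][CH2:3]Cc1ccccc1`. The step drawn here, read from left to right, is a Wolff rearrangement. The starting molecule is a ketone: C1 carries the carbonyl oxygen and has two carbon neighbours, C9 and C3. C9 is the diazo carbon; it carries one hydrogen and a double bond to N8. N8 has the formal positive charge and is double-bonded to the end nitrogen N4, which has the formal negative charge. C3 is a methylene carbon, and its other neighbour is a second methylene carbon that carries a phenyl ring. Two products come from this one molecule. N8 and N4 leave as dinitrogen, and N8-N4 is a triple bond there. The other product is a ketene. C3 passes from C1 to C9, and C1-C9 rises to a double bond. In the ketene, C1 is bonded to the oxygen and to C9, each by a double bond, and C9 is bonded to C3 and a hydrogen. The geometries are those optimised in the gas phase, and a solvent model enters by single-point energies on them; every barrier is taken from the reactant at its lowest located minimum; all barriers rest on electronic energies from B3LYP-D3(BJ)/def2-SVP. For this step the calculation gives a barrier of 42.8 kcal/mol in a conductor-like polarizable continuum model of acetonitrile and of 43.2 kcal/mol in the SMD (solvation model based on density) continuum model of acetonitrile: a change of +0.4 kcal/mol. In the class as counted, 110 steps, the median shift of the barrier is +0.6 kcal/mol; eight of ten lie between +0.3 kcal/mol and +0.8 kcal/mol; this step belongs to those counted and lies within that span. Turning to a further step of this class, add 0.6 kcal/mol to the value in the conductor-like model of acetonitrile, and the result estimates that step's barrier in the SMD model of acetonitrile, the margin being 0.3 kcal/mol (so far does the span reach from its median); that margin is on the change of model alone. On the present step 42.8 kcal/mol plus 0.6 kcal/mol comes out at 43.4 kcal/mol, and the calculation in the SMD model of acetonitrile has 43.2 kcal/mol, a distance of 0.2 kcal/mol, inside the margin; with nothing added the gap would be 0.4 kcal/mol. On the same geometries the more reliable ωB97M-V/def2-TZVP puts this step's gas-phase barrier 8.8 kcal/mol lower than B3LYP-D3(BJ)/def2-SVP does.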